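`O[N:10]([CH:3]=[O:5])[C:9](O)([OH:7])[CH3:6]`

On N10 of the reactant `[CH3:6][C:9](O)([OH:7])[N:10](O)[CH:3]=[O:5]` sit a hydroxyl group, the formyl carbon C3, which carries one hydrogen and a double bond to O5, and the carbon C9. C9 holds four single bonds: to N10, to the methyl carbon C6, to a hydroxyl oxygen, and to O7, which bears H7. The step as drawn is `O[N:10]([CH:3]=[O:5])[C:9](O)([OH:7])[CH3:6]>>O[N:10]([CH:3]([OH:5])[CH3:6])[C:9](O)=[O:7]`. The bonds that change in this step: a carbon-carbon bond forms, a hydrogen-oxygen bond forms, a carbon-carbon bond breaks, a hydrogen-oxygen bond breaks, a carbon-oxygen single bond becomes a double bond and a carbon-oxygen double bond becomes a single bond; the members of its class, steps that start from one molecule, drawn from two public data sets and recomputed here, share this pattern. The sorting looks at the changing bonds and at which of them share an atom, at nothing beyond in the molecule; the members hold up to 10 non-hydrogen atoms. The reactant is open-chain. C3 and C9 flank N10, so the two carbons that exchange the methyl group are separated by one nitrogen atom. C6-C9 breaks and C3-C6 forms, which carries the methyl group from C9 to C3. O7-H7 breaks and O5-H7 forms, which carries H7 from the oxygen on C9 to the oxygen on C3. C9-O7 rises to a double bond, and C3-O5 drops to a single bond. At the saddle point, six of the seven named atoms form a ring, and the other labelled atom lies outside it. The product `[CH3:6][CH:3]([OH:5])[N:10](O)[C:9](=[O:7])O` has a new hydroxyl group on C3, beside the methyl group now bonded there, and a new carbonyl group on C9, next to its hydroxyl group. Both barriers are electronic energies in the gas phase, counted from the minimum at the reactant end of the path, on geometries from B3LYP-D3(BJ)/def2-SVP. Between B3LYP/def2-SVP and B3LYP-D3(BJ)/def2-SVP this step's barrier moves by -0.7 kcal/mol: from 80.7 kcal/mol to 80.0 kcal/mol. The class's own record, 178 steps computed alike: a median move of -0.9 kcal/mol, eight of ten from -1.9 kcal/mol to 0.0 kcal/mol: this step lies inside that span. The class moves by -0.9 kcal/mol in the median, by less than its allowance; on a single step the median may help or not; for a next step of this class computed alike, add the class's median to its barrier at B3LYP/def2-SVP and allow 1.0 kcal/mol either way for the barrier at B3LYP-D3(BJ)/def2-SVP: in the class itself that held for eight of ten or more of the steps. This step's own barriers, 80.7 kcal/mol at B3LYP/def2-SVP and 80.0 kcal/mol at B3LYP-D3(BJ)/def2-SVP, differ by 0.7 kcal/mol; adding the median gives 79.8 kcal/mol and leaves 0.2 kcal/mol: within the allowance. This step is one of the 178 steps counted.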